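Take the structures alone: `CO[B:1](OC)[CH2:8][C:3](c1ccoc1)=[O:5]>>CO[B:1](OC)[O:5][C:3](c1ccoc1)=[CH2:8]`. The forecaster reasoned that the two methoxy groups on B1 would partly fill its empty orbital and make it a weaker acid toward O5. In the drawing, B1-C8 breaks and B1-O5 forms, while C8-C3 rises to a double bond and C3-O5 drops to a single bond. The step drawn here, read from left to right, is a 1,3-shift of boron from carbon to oxygen in an alpha-boryl ketone.

The forecaster pictured B1, C8, C3 and O5 held in one cyclic arrangement at the transition state. It expected the product to be markedly more stable, and it reasoned that the transition state should therefore not be late. It reasoned that the cyclic geometry and the weakened boron would force considerable stretching of B1-C8 before O5 could bond. The forecaster concluded that the transition state would be central. It expected B1-C8 to be stretched from its normal value at that point, and it expected B1-O5 to be still well longer than in the product. The forecaster judged that the barrier would come from the cyclic arrangement and the weakened boron along with a moderately exergonic outcome.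

Now the calculation, one question at a time. Is there one saddle point between the two ends? The optimised structure has a single imaginary frequency of 444i cm-1, and the path runs in one stage. What has to be known next is how long the breaking bond is at each end of the climb. The path starts from B1-C8 measuring 1.59 Å at the reactant end of the path and reaches B1-C8 measuring 1.84 Å at the transition state. The forecast of 1.95 Å for B1-C8 came out 0.11 Å too long, which counts as a hit.

And the bond that replaces it? The product side has B1-O5 measuring 1.39 Å at the product end of the path, and the saddle point has B1-O5 measuring 1.61 Å at the transition state. The forecast of 1.75 Å for B1-O5 came out 0.14 Å too long, which counts as a hit.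

A distance is one measure, and a sceptic wants a second. By bond order is meant the Wiberg bond order in the IAO basis, by charge the IAO charge, at B3LYP-D3(BJ)/def2-SVP. The two contacts to boron show a B1-O5 bond order of 0.62 at the transition state and a B1-C8 bond order of 0.58. What of the link from C8 to C3 and the link from C3 to O5? They stand at a C8-C3 bond order of 1.22 and a C3-O5 bond order of 1.37. The oxygen is the atom to check for charge, and the path has O5 with a charge of -0.43 e at the reactant end of the path and O5 with a charge of -0.37 e at the transition state. Which contact does the imaginary mode stretch? Of the stretching of the two forming and breaking bonds in the imaginary mode, B1-C8 makes up 70%. How far has each contact moved along its change? B1-O5 stands at 60% of its change in bond order at the transition state, and B1-C8 stands at 38% of its change in bond order. At the transition state, B1-O5 is further along than B1-C8, with a synchronicity of 0.78 at the transition state. By bond order, the forecaster's guess that B1-C8 would stretch considerably before O5 could bond does not hold. The two forming and breaking bonds have made 49% of their change in bond order on average at the transition state. The blind forecast that the transition state would be central holds: the saddle point is central.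

Only the energies remain. Unless something else is named, an energy here is a free energy (low modes after Grimme, 1 M) at ωB97X-D/def2-SVP on geometries from B3LYP-D3(BJ)/def2-SVP in the gas phase and a barrier is counted from the reactant at its lowest located minimum. Where does the product lie against the reactant? The calculation has a reaction energy that comes to -7.2 kcal/mol in free energy (low modes after Grimme, 1 M) between the reactant and the product, each at its lowest located minimum at ωB97X-D/def2-SVP//B3LYP-D3(BJ)/def2-SVP in the gas phase. What does a continuum medium do to the height? The barrier, counted from the reactant at its lowest located minimum, falls by 1.8 kcal/mol on the way from the gas phase into the SMD (solvation model based on density) continuum model of acetonitrile, at B3LYP-D3(BJ)/def2-SVP, in electronic energy. The barrier, counted from the reactant at its lowest located minimum, moves by 0.7 kcal/mol on the way from the gas phase into the SMD (solvation model based on density) continuum model of toluene, at B3LYP-D3(BJ)/def2-SVP, in electronic energy: the two values count as about the same. And the height itself, from one functional to the next? The barrier in free energy (low modes after Grimme, 1 M) above the reactant at its lowest located minimum in the gas phase, always with the saddle point and the minima on both sides as optimised at B3LYP-D3(BJ)/def2-SVP, comes to 26.5 kcal/mol at B3LYP-D3(BJ)/def2-SVP, 26.6 kcal/mol at B3LYP/6-31G(d), 27.3 kcal/mol at B3LYP-D3(BJ)/6-31G(d), 23.7 kcal/mol at PBE0-D3(BJ)/def2-SVP and 26.2 kcal/mol at ωB97X-D/def2-SVP. The blind forecast of 24.0 kcal/mol for the barrier in free energy (low modes after Grimme, 1 M) above the reactant at its lowest located minimum at ωB97X-D/def2-SVP//B3LYP-D3(BJ)/def2-SVP in the gas phase came out 2.2 kcal/mol too low.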